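Which bonds have to be made and broken in `[Cl:2][C:9][Cl:8].CN(C)C(=O)[C:4]#[C:3]C(F)(F)F>>CN(C)C(=O)[C:4]1=[C:3](C(F)(F)F)[C@:9]1([Cl:2])[Cl:8]`? Nothing has to break, and two bonds have to be made: C9-C4 and C9-C3. As drawn, from left to right, this step is an addition of a singlet carbene to an alkyne (a cyclopropene forms).

What are the two molecules on the left? One is dichlorocarbene, a small molecule in which C9 is bonded to Cl2 and Cl8 and to no other atom. The other is an open-chain alkyne, and C4 and C3 are the two carbons of its triple bond.

What sits at the two alkyne carbons? C4 carries a dimethylamide group, joined through its carbonyl carbon; the nitrogen of that group bears two methyl groups. C3 carries a trifluoromethyl group. Neither of these carbons bears a hydrogen.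

What stands on the right? One molecule stands there, built from both partners, and its new ring has three members: C9, C4 and C3. C4-C3 drops to a double bond inside that ring. C9 now has four single bonds, to C4, C3, Cl2 and Cl8.

The energies are electronic, in the gas phase; one set of geometries, optimised at B3LYP-D3(BJ)/def2-SVP, serves both levels; each reaction energy is taken between the separate, relaxed molecules of the two sides. From M06-2X/def2-TZVP to ωB97M-V/def2-TZVP this step's reaction energy goes from -69.1 kcal/mol to -66.9 kcal/mol: a shift of +2.2 kcal/mol. Among the 239 steps counted for this class, the same change of level shifts the reaction energy by +2.7 kcal/mol in the median, by +1.9 kcal/mol to +3.4 kcal/mol in eight of ten; this step is among those counted and lies inside that span. For a further step in this class, the estimate of the reaction energy at ωB97M-V/def2-TZVP is the value at M06-2X/def2-TZVP plus 2.7 kcal/mol, with a margin of 0.8 kcal/mol, as far as that span reaches from the median; that margin is on the change of level alone. Worked on this step, -69.1 kcal/mol plus 2.7 kcal/mol makes -66.4 kcal/mol; at ωB97M-V/def2-TZVP the calculation gives -66.9 kcal/mol, 0.5 kcal/mol away, inside the margin.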